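The forecaster reasoned that this should be a four-electron ring closure of a conjugated diene, with the two ends of the chain twisting toward each other. Let us put the structures on the board and walk through it with them. The open chain is `C/[C:3](N)=[CH:5]\[C:1](O)=[CH:9]/N`, and the ring we are heading for is `C[C:3]1(N)[CH:5]=[C:1](O)[CH:9]1N`. C3 carries a methyl group and an amino group, C9 carries an amino group, and C1 carries the hydroxyl group. C3-C9 forms, and that closes a ring of four atoms. C3-C5 drops to a single bond, C1-C9 drops to a single bond, and C1-C5 rises to a double bond.

Now the reasoning toward the barrier. The forecaster argued that the skeleton would have to pay for the twisting of its ends, for giving up the conjugation of the diene, and for building a small ring. It reasoned that the amino groups and the hydroxyl group should stabilize the open chain, and that the amino groups on C3 and C9 would give this up once those carbons are saturated. The forecaster concluded that the barrier should lie above that of a closure without such groups. It thought that the amino lone pairs might ease some positive character at the ends, though this was expected to limit the cost and not to remove it.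

On geometry, the forecaster pictured a new bond that should be closer than a mere contact yet still longer than a single bond. The forecaster judged that a closure costing energy and leading to a small ring should have a transition state looking like the ring.

We turn to the calculation, geometry before energy. The saddle point has a single imaginary frequency of 393i cm-1, and along the path the bonds change in one stage. For the new bond the calculation gives a C3-C9 distance of 2.25 Å at the transition state, against a C3-C9 distance of 1.61 Å at the product end of the path. A word on definitions: bond orders are Wiberg bond orders in the IAO basis and charges are IAO charges, at B3LYP-D3(BJ)/def2-SVP. At the saddle point we find C3-C9 with a bond order of 0.40 at the transition state and C1-C5 with a bond order of 1.50. The two former double bonds appear as C1-C9 with a bond order of 1.25 and C3-C5 with a bond order of 1.21. As a share of its way, C3-C9 has made 42% of its change in bond order.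

How high is the climb? The convention comes before any energy: unless something else is named, an energy here is an electronic energy at ωB97M-V/def2-TZVP on geometries from B3LYP-D3(BJ)/def2-SVP in the gas phase, and a barrier is counted from the minimum at the reactant end of the path. The calculation gives a barrier of 40.9 kcal/mol in electronic energy above the minimum at the reactant end of the path at ωB97M-V/def2-TZVP//B3LYP-D3(BJ)/def2-SVP in the gas phase. Across the methods, the same saddle point gives a barrier in electronic energy above the minimum at the reactant end of the path in the gas phase of 39.6 kcal/mol at B3LYP-D3(BJ)/def2-SVP, 42.4 kcal/mol at M06-2X/def2-TZVP and 40.9 kcal/mol at ωB97M-V/def2-TZVP. For the closure as a whole the calculation gives a reaction energy of 6.7 kcal/mol in electronic energy between the minima at the two ends of the path at ωB97M-V/def2-TZVP//B3LYP-D3(BJ)/def2-SVP in the gas phase.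

Now item by item. On the barrier: the blind forecast of 42.0 kcal/mol for the barrier in electronic energy above the minimum at the reactant end of the path at ωB97M-V/def2-TZVP//B3LYP-D3(BJ)/def2-SVP in the gas phase came out 1.1 kcal/mol too high, which counts as a hit. On the new bond: the blind forecast of 2.15 Å for C3-C9 at the transition state came out 0.10 Å too short, which counts as a hit. On the position of the transition state: the blind forecast that the transition state would be late does not hold: this is a central transition state.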